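On seeing the two structures, the forecaster thought that a ketene and an aldehyde would undergo a thermal cycloaddition and close a four-membered lactone ring. Partner A is `CS[CH:2]=[C:5]=O`, which bears C2 and C5, and partner B is `CC(C)[CH:4]=[O:1]`, which bears O1 and C4. The bonds that form are C2-C4, between the end carbon of the ketene and the carbonyl carbon, and C5-O1, between the central ketene carbon and the carbonyl oxygen.

How would the two new contacts compare at the transition state? The forecaster reasoned that the central ketene carbon would be sharply polarized and electrophilic. It reasoned that the oxygen should be the better nucleophile of the two aldehyde atoms. The forecaster expected the oxygen to approach C5 and expected C5-O1 to be the more advanced contact, while C2-C4 should still be long. The isopropyl group on C4 should push that distance outward. The methylthio group on C2 was thought to even out the two forming bonds slightly.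

How high should the climb be? The forecaster reasoned that no catalyst and no solvent would be there to stabilize a strongly polarized transition state. It reasoned that the methylthio group would add to the cost of the oxygen attack. The isopropyl group should add to the barrier too.

What should the transition state look like? The forecaster reasoned that both carbons would have to pyramidalize. It expected substantial geometric change at the transition state on that account. The forecaster concluded that the transition state would be central.

What shape does the calculated path take? The path has a single stage. The saddle point on it carries a single imaginary frequency of 407i cm-1. C5-O1 makes up 81% of the stretching of the two forming bonds in the imaginary mode, and C2-C4 makes up 19% of the stretching of the two forming bonds in the imaginary mode.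

How high is the climb in the calculation? What follows is electronic energy with zero-point energy at ωB97M-V/def2-TZVP on geometries from B3LYP-D3(BJ)/def2-SVP in the gas phase wherever nothing else is named, with each barrier counted from the complex of the two partners. The calculation arrives at a barrier in electronic energy with zero-point energy above the complex of the two partners at ωB97M-V/def2-TZVP//B3LYP-D3(BJ)/def2-SVP in the gas phase that comes to 27.0 kcal/mol. The blind forecast of 33.0 kcal/mol for the barrier in electronic energy with zero-point energy above the complex of the two partners at ωB97M-V/def2-TZVP//B3LYP-D3(BJ)/def2-SVP in the gas phase lies 6.0 kcal/mol over the calculated value. The whole step comes out with a reaction energy of -23.6 kcal/mol in electronic energy with zero-point energy between the minima at the two ends of the path at ωB97M-V/def2-TZVP//B3LYP-D3(BJ)/def2-SVP in the gas phase.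

How long are the two forming bonds at the saddle point? The optimised structure has a C2-C4 distance of 2.43 Å at the transition state. The forecast of 2.20 Å for C2-C4 is 0.23 Å shorter than the calculated value. For the other contact it has a C5-O1 distance of 1.75 Å. The forecast of 1.80 Å for C5-O1 is 0.05 Å longer than the calculated value and counts as a hit. The finished ring has a C2-C4 distance of 1.55 Å at the product end of the path and a C5-O1 distance of 1.36 Å.

What passes between the partners on the way? Partner A brings the HOMO of partner A at -6.5 eV at B3LYP-D3(BJ)/def2-SVP and the LUMO of partner A at -1.4 eV at B3LYP-D3(BJ)/def2-SVP. Partner B brings the HOMO of partner B at -6.9 eV at B3LYP-D3(BJ)/def2-SVP and the LUMO of partner B at -0.7 eV at B3LYP-D3(BJ)/def2-SVP. The gap from the HOMO of partner B to the LUMO of partner A at B3LYP-D3(BJ)/def2-SVP, 5.5 eV, is smaller than the gap from the HOMO of partner A to the LUMO of partner B at B3LYP-D3(BJ)/def2-SVP, 5.8 eV. The bond orders are of Wiberg's kind, in the IAO basis and the charges are IAO charges, at B3LYP-D3(BJ)/def2-SVP. Partner B has given up 0.04 e of charge at the transition state, and partner A has taken up 0.04 e of charge at the transition state.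

What do the bond orders say of the four changing bonds? The bond order of C5-O1 at the transition state, 0.46, is larger than that of C2-C4, 0.22. The two multiple bonds of the partners show a bond order of 1.38 for C2-C5 at the transition state and a bond order of 1.44 for C4-O1.

How far along the path, then, does the saddle point stand? C2-C4 stands at 23% of its change in bond order, and C5-O1 stands at 43% of its change in bond order. On average the two forming bonds stand at 33% of their change in bond order. The structure carries a synchronicity of 0.71 at the transition state. The blind forecast that the transition state would be central does not hold: the transition state is early.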